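`CO[C:4]#[CH:3].N#CCO[BH:7]OCC#N>>CO[C:4](=[CH2:3])[B:7](OCC#N)OCC#N`

`CO[C:4]#[CH:3].C1CC1O[BH:7]OC1CC1>>CO[C:4](=[CH2:3])[B:7](OC1CC1)OC1CC1`

The pair shown is made of two reactions of a single class: from left to right as drawn, a hydroboration of an alkyne by a free monomeric borane, boron and hydrogen adding to one side over four centres each time.

Both members have the same alkyne on the left-hand side, with a hydrogen atom on C3 and a methoxy group on C4, and in both it stands beside a borane whose boron atom B7 holds the hydrogen atom H7 and two oxygen atoms. These two separate molecules make up the left-hand side of each reaction. The right-hand side of each is one molecule, an alkene in which C4 bears the methoxy group and B7, while C3 is a terminal methylene carbon. That right-hand side has two bonds absent from the left-hand side, C4-B7 and C3-H7, and B7-H7 is gone. C4-C3, drawn triple on the left-hand side, is drawn double on the right-hand side. The one group that is changed is the group on the oxygen atoms bonded to B7: the cyanomethyl member has a cyanomethyl group on each of these two oxygen atoms, and the cyclopropyl member has a cyclopropyl group on each of them. This group sits further off from the atoms whose bonds change, on both sides of the reaction: an oxygen atom stands between it and B7.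

A reaction energy is, for both members, the difference between the separate, relaxed molecules of the two sides, left-hand side subtracted from right-hand side; the four numbers rest on the structures optimised at B3LYP-D3(BJ)/def2-SVP, on which the harmonic frequencies are computed at the same level; the reaction energies compared come from the single level B3LYP-D3(BJ)/def2-SVP, for the gas phase; lower means further towards the negative; at 1.0 kcal/mol or less apart, two reaction energies are too close to call; each free energy is that of ideal gases at 1 atm and 298.15 K; a product that is one molecule has less free motion than the two reactants had, and only the free energy counts that loss of entropy.

The cyanomethyl member has a reaction energy of -63.8 kcal/mol in electronic energy, the cyclopropyl member one of -61.2 kcal/mol; the two differ by 2.6 kcal/mol, with the cyanomethyl member the lower.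

In free energy the reaction energy of the cyanomethyl member is -47.2 kcal/mol and that of the cyclopropyl member -44.9 kcal/mol: the cyanomethyl member is lower in reaction energy by 2.3 kcal/mol.

The difference, the cyclopropyl member's reaction energy less the cyanomethyl member's, is what a formal exchange would cost or give: the cyclopropyl member's reaction forwards together with the cyanomethyl member's backwards.

The shifts from electronic energy to free energy are +16.6 kcal/mol (the cyanomethyl member) and +16.3 kcal/mol (the cyclopropyl member): the difference goes from +2.6 kcal/mol to +2.3 kcal/mol, a change of 0.3 kcal/mol.

In this class, where 75 pairs of 50 reactions are counted, a pair's difference changes by a median of 0.5 kcal/mol, against 15.7 kcal/mol for a reaction energy alone, both as sizes; in eight pairs out of ten the change is 0.8 kcal/mol or less; for the 50 pairs that can be ranked in electronic energy, the ranking in free energy is the same in 47, reversed in none and too close to call in 3; that count includes this pair.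

For one more pair from the class, take the difference in free energy to be its value in electronic energy: within 0.8 kcal/mol of that value eight times out of ten; the lower member stays the lower in 47 of 50 pairs that can be ranked; the 0.5 kcal/mol of a difference compares with 15.7 kcal/mol for a reaction energy on its own: at least double; what is measured is the change of the kind of energy, not the error of the harmonic treatment.

The rule, applied to this pair, misses by 0.3 kcal/mol, within the 0.8 kcal/mol allowed; in electronic energy as in free energy, the lower reaction energy belongs to the cyanomethyl member.

How often such an estimate holds was counted on some computed cases of the class; for further cases it may hold less often.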